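Two bonds have to be made and one broken, and the labels on the reaction as drawn name them: `C=C[C:8](=[CH2:3])[NH2:6].O=[C:2]=[NH:1]>>[H]/[N:6]=[C:8](/C=C)[CH2:3][C:2](=O)[NH2:1]`. The bonds that change in this step: a carbon-carbon bond forms, a hydrogen-nitrogen bond forms, a hydrogen-nitrogen bond breaks, a carbon-nitrogen single bond becomes a double bond, a carbon-carbon double bond becomes a single bond and a carbon-nitrogen double bond becomes a single bond; the members of its class, steps that start from two molecules, drawn from a public data set and recomputed here, share this pattern. Membership goes by the changing bonds and by which of them share an atom, not by what else the molecules bear; the largest member has 10 non-hydrogen atoms.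

The bonds to be made are C3-C2 and N1-H6, and the bond to be broken is N6-H6. One molecule, `C=C[C:8](=[CH2:3])[NH2:6]`, is a diene with an amino group on an inner carbon: C8 carries N6, a vinyl group and the double bond to the terminal methylene carbon C3, and N6 bears two hydrogens, H6 among them. Its partner, `[NH:1]=[C:2]=O`, is isocyanic acid: C2 stands between N1 and an oxygen, doubly bonded to each, and N1 bears one hydrogen. The new bond C3-C2 joins the methylene end of the diene to C2. H6 passes from N6 to N1 in the same step. C3-C8 drops to a single bond, C8-N6 rises to a double bond, and C2-N1 drops to a single bond. At the saddle point N6, C8, C3, C2, N1 and H6 form a ring of six atoms. In the product, `[H]/[N:6]=[C:8](/C=C)[CH2:3][C:2]([NH2:1])=O`, C3 is a methylene carbon linking C8 and C2, C8 is an imine carbon whose N6 bears one hydrogen, and C2 bears the carbonyl oxygen and an amide nitrogen, N1, with two hydrogens.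

The geometries come from B3LYP-D3(BJ)/def2-SVP; the barriers, electronic energies in the gas phase, count from the separated molecules. 31.9 kcal/mol at M06-2X/def2-TZVP, 31.2 kcal/mol at ωB97M-V/def2-TZVP: this step's barrier moves by -0.7 kcal/mol between the two. Its class, 34 steps computed alike, has a median of +1.0 kcal/mol for that change, with eight of ten from 0.0 kcal/mol to +1.7 kcal/mol: this step lies under the lower end of that span. What carries over to a next step computed alike is the barrier at M06-2X/def2-TZVP plus the class's median, with an allowance of 1.0 kcal/mol, as an estimate of the barrier at ωB97M-V/def2-TZVP: the sum lay that near in eight of ten or more of the steps counted. Left as it stands, this step's 31.9 kcal/mol at M06-2X/def2-TZVP lies 0.7 kcal/mol from its barrier at ωB97M-V/def2-TZVP; with the median added the sum reads 32.9 kcal/mol and misses by 1.7 kcal/mol: outside the allowance; for this one step adding the median widens the miss. This step belongs to the 34 steps counted.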